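Start with what is drawn, and look at the atoms that will react. `Fc1cccc([N:8]=[N+:1]=[N-:5])c1` is an azide, a chain of three nitrogens: N8 carries the fluorophenyl ring, with its fluorine meta to the chain, N1 is the middle atom, and N5 is the bare terminal nitrogen. `C[CH:4]=[CH2:7]` is propene: C4 bears the methyl group and C7 is the methylene end.

How can you join these two? Two ways exist, and each makes two new bonds and closes a five-membered ring. On the substituted carbon at substituted nitrogen path, N8-C4 and N5-C7 form: `Fc1cccc([N:8]=[N+:1]=[N-:5])c1.C[CH:4]=[CH2:7]>>C[C@@H:4]1[N:8](c2cccc(F)c2)[N:1]=[N:5][CH2:7]1`. On the substituted carbon at terminal nitrogen path, N8-C7 and N5-C4 form: `Fc1cccc([N:8]=[N+:1]=[N-:5])c1.C[CH:4]=[CH2:7]>>C[C@H:4]1[N:5]=[N:1][N:8](c2cccc(F)c2)[CH2:7]1`.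

What might you guess from the drawings alone? The forecaster reasoned that the filled orbital of the double bond would interact mainly with the empty orbital of the azide. It reasoned that the empty orbital would have its largest lobe on N5, and that N8 would carry the larger lobe of the filled azide orbital. The forecaster thought that the methyl group would polarize the filled orbital of propene toward C7. The best match should then put C7 onto N5 and C4 onto N8. The forecaster pictured positive character building on C4 and negative character on N8. It thought that the methyl group would stabilize the positive character, and that the fluorophenyl ring would delocalize the negative one. The forecaster argued that a methyl group beside the aryl-bearing nitrogen would count against that arrangement, but that the penalty should be small. It judged that propene would be only weakly polarized, and that the margin should be narrow. The forecaster expected that the substituted carbon at substituted nitrogen path would have the lower barrier.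

As for the energies, here the level is ωB97M-V/def2-TZVP//B3LYP-D3(BJ)/def2-SVP in the gas phase, energies are told in electronic energy and a barrier is measured from the separated molecules, save where something else is named. The blind forecast that the substituted carbon at substituted nitrogen path would have the lower barrier holds: the barrier in electronic energy above the separated molecules at ωB97M-V/def2-TZVP//B3LYP-D3(BJ)/def2-SVP in the gas phase on the substituted carbon at substituted nitrogen path, 18.8 kcal/mol, is lower than that on the substituted carbon at terminal nitrogen path, 19.9 kcal/mol. On the size of the gap, the blind forecast of 1.5 kcal/mol for the gap by which the substituted carbon at substituted nitrogen path would lie below the other, both barriers taken in electronic energy above the separated molecules at ωB97M-V/def2-TZVP//B3LYP-D3(BJ)/def2-SVP in the gas phase, came out 0.4 kcal/mol too large, which counts as a hit.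

Now, what do the two saddle points look like? At each transition state the reacting atoms form a ring of five atoms. One structure shows lengths of 2.22 Å for N8-C4 and 2.10 Å for N5-C7 at the transition state of the substituted carbon at substituted nitrogen path. Its counterpart shows lengths of 2.17 Å for N8-C7 and 2.13 Å for N5-C4 at the transition state of the substituted carbon at terminal nitrogen path.

Now put the two barriers side by side. The barrier in electronic energy above the separated molecules at ωB97M-V/def2-TZVP//B3LYP-D3(BJ)/def2-SVP in the gas phase of the substituted carbon at terminal nitrogen path lies 1.1 kcal/mol above that of the substituted carbon at substituted nitrogen path. In this comparison, the substituted carbon at substituted nitrogen path is favoured over the substituted carbon at terminal nitrogen path, of the paths computed.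

What sets the two transition states apart? Take the forming bonds, and ask how far they have come. Here by bond order is meant the Wiberg bond order in the IAO basis, at B3LYP-D3(BJ)/def2-SVP. The mean share of their change in bond order that the two forming bonds have made at the transition state of the substituted carbon at substituted nitrogen path, 35%, and that at the transition state of the substituted carbon at terminal nitrogen path, 35%, are about the same. How evenly do the two bonds form? The synchronicity at the transition state of the substituted carbon at substituted nitrogen path, 0.87, is smaller than that at the transition state of the substituted carbon at terminal nitrogen path, 0.94. And where on the path do these saddle points stand? The transition state is early in both paths.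

What about the products? The reaction energy in electronic energy between the separate, relaxed molecules of the two sides at ωB97M-V/def2-TZVP//B3LYP-D3(BJ)/def2-SVP in the gas phase on the substituted carbon at substituted nitrogen path, -31.5 kcal/mol, and that on the substituted carbon at terminal nitrogen path, -32.0 kcal/mol, are about the same.

How do the two barriers look at the level of the geometries? The barrier in electronic energy above the separated molecules at B3LYP-D3(BJ)/def2-SVP in the gas phase on the substituted carbon at substituted nitrogen path, 12.5 kcal/mol, is lower than that on the substituted carbon at terminal nitrogen path, 13.8 kcal/mol.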